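`N#Cc1cccc([N:7]=[N+:5]=[N-:3])c1.CO/[CH:6]=[CH:4]/C`

I begin with the ring of five reacting atoms in which the bonds change: N7, N5, N3, C4 and C6. I write the step out: `N#Cc1cccc([N:7]=[N+:5]=[N-:3])c1.CO/[CH:6]=[CH:4]/C>>CO[C@H:6]1[N:7](c2cccc(C#N)c2)[N:5]=[N:3][C@@H:4]1C`. Two molecules stand on the left. N7 is the azide nitrogen bonded to the aryl ring, and that ring carries the cyano group meta to it. N5 is the middle nitrogen. N3 is the terminal nitrogen. On the alkene, C6 bears the methoxy group and C4 bears the methyl group. Now I read the right side. N7-C6 forms. N3-C4 forms. That makes two new bonds. C6-C4 drops to a single bond. N7-N5 drops to a single bond. I walk round the product ring: N7, N5, N3, C4, C6, and back to N7. C4 and C6 each keep one hydrogen.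

The step drawn here, read from left to right, is a 1,3-dipolar cycloaddition of an azide to an alkene.

That fixes the structures. Three questions remain open. How high is the saddle point above the two molecules? Does that number stay put when I change the kind of energy? Where does the step end?

I need a convention now: what follows is electronic energy at ωB97M-V/def2-TZVP on geometries from B3LYP-D3(BJ)/def2-SVP in the gas phase, with each barrier counted from the separated molecules, wherever nothing else is named. The calculation places the saddle point at an 18.0 kcal/mol barrier above the separated molecules, in electronic energy at ωB97M-V/def2-TZVP//B3LYP-D3(BJ)/def2-SVP in the gas phase.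

That is my starting number. I keep the same saddle point and change one thing at a time. Zero-point energy is the vibrational energy that a molecule keeps even in its ground vibrational state, and a bare electronic energy leaves it out. With that term included, I write down an 18.8 kcal/mol barrier above the separated molecules, in electronic energy with zero-point energy at ωB97M-V/def2-TZVP//B3LYP-D3(BJ)/def2-SVP in the gas phase.

Enthalpy is my next stop. Here the saddle point stands at an 18.5 kcal/mol barrier above the separated molecules, in enthalpy at ωB97M-V/def2-TZVP//B3LYP-D3(BJ)/def2-SVP in the gas phase. Going from electronic energy to enthalpy at B3LYP-D3(BJ)/def2-SVP in the gas phase moves the barrier, counted from the separated molecules, by 0.5 kcal/mol: the two values count as about the same.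

I move one stop further. The computed value is a 30.7 kcal/mol barrier above the separated molecules, in free energy (harmonic, 1 atm) at ωB97M-V/def2-TZVP//B3LYP-D3(BJ)/def2-SVP in the gas phase. Going from electronic energy to free energy (harmonic, 1 atm) at B3LYP-D3(BJ)/def2-SVP in the gas phase raises the barrier, counted from the separated molecules, by 12.7 kcal/mol.

The low modes get their own treatment now. I note a 32.1 kcal/mol barrier above the separated molecules, in free energy (low modes after Grimme, 1 atm) at ωB97M-V/def2-TZVP//B3LYP-D3(BJ)/def2-SVP in the gas phase.

The standard state is the final switch on my list. I take each treatment of the modes in turn. The harmonic one comes to a 28.8 kcal/mol barrier above the separated molecules, in free energy (harmonic, 1 M) at ωB97M-V/def2-TZVP//B3LYP-D3(BJ)/def2-SVP in the gas phase. The other comes to a 30.2 kcal/mol barrier above the separated molecules, in free energy (low modes after Grimme, 1 M) at ωB97M-V/def2-TZVP//B3LYP-D3(BJ)/def2-SVP in the gas phase.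

That leaves the end of the step, the closed ring. The smaller basis gives a -23.1 kcal/mol reaction energy between the minima at the two ends of the path, in electronic energy at B3LYP-D3(BJ)/def2-SVP in the gas phase. The step ends with a -29.0 kcal/mol reaction energy between the minima at the two ends of the path, in electronic energy at ωB97M-V/def2-TZVP//B3LYP-D3(BJ)/def2-SVP in the gas phase.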